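The reactant `C1CC([CH2:6][N+:5]#[C-:2])C1` carries an isocyanide group at the end of a one-carbon arm. The methylene carbon C6 is bonded on one side to a carbon of a four-membered carbocycle and on the other side to N5. N5 bears the formal positive charge and is triply bonded to the terminal carbon C2, which bears the formal negative charge and has no other neighbour.

The product `C1CC([CH2:6][C:2]#[N:5])C1` keeps the ring, the methylene carbon and the triple bond. What differs is the end by which the two-atom unit hangs on C6. In the product C2 is the attached atom and N5 is the free terminus, and the formal charges are gone.

Two bonds at C6 carry the whole event. C6-N5 breaks. C6-C2 forms. The ring carbons take no part in the list of changing bonds, and C6 keeps its two hydrogens and its link to the ring throughout.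

Several things are open. Does the path pass through a resting point on the way? Where along the exchange does the transition state lie? How high is it? And how do the lengths and bond orders of the two bonds at C6 stand at the two ends of the exchange?

Some conventions come in here: the level is B3LYP-D3(BJ)/def2-SVP in the gas phase and the energies are given in electronic energy, unless something else is named; a barrier is counted from the minimum at the reactant end of the path. In addition, bond orders are Wiberg bond orders in the IAO basis and charges are IAO charges.

As for the shape of the route, the path runs in one stage.

The place to look now is the start of the exchange, with attention on the distance from C6 to each atom of the two-atom unit. In the calculation, 2% into the stretch of the path in which the bonds change, the electronic energy at B3LYP-D3(BJ)/def2-SVP in the gas phase stands at 18.4 kcal/mol above the minimum at the reactant end of the path; C6-C2 is 2.29 Å long (bond order 0.06), C6-N5 is 1.49 Å long (0.92).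

Next comes the question of where along the exchange each bond reaches its midpoint. For the breaking bond, C6-N5 is half changed at 50% of the stretch of the path in which the bonds change. For the forming bond, C6-C2 is half changed at 57% of that stretch.

Where does the summit sit among these marks? On the computed path the transition state comes at 56% of that stretch, and judged by how far the bond changes have come, the transition state is central.

How high is that summit? The path's own level gives a 42.8 kcal/mol barrier in electronic energy above the minimum at the reactant end of the path at B3LYP-D3(BJ)/def2-SVP in the gas phase. A single-point energy on the same geometries yields a 37.1 kcal/mol barrier in electronic energy above the minimum at the reactant end of the path at ωB97M-V/def2-TZVP//B3LYP-D3(BJ)/def2-SVP in the gas phase.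

What remains is the far end of the exchange, where the same two distances from C6 are the thing to look at again, now with C2 as the partner to watch and N5 as the atom that has let go. There, 100% into the stretch of the path in which the bonds change, the electronic energy at B3LYP-D3(BJ)/def2-SVP in the gas phase stands at 16.4 kcal/mol above the minimum at the reactant end of the path; C6-C2 is 1.53 Å long (bond order 0.98), C6-N5 is 2.27 Å long (0.05).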